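`C[CH:6]=[N+:9]=[N-:5].C/[CH:3]=[N:8]/C`

Three methyl groups sit on the reacting atoms of this step, one each on C6, C3 and N8: `C[CH:6]=[N+:9]=[N-:5].C/[CH:3]=[N:8]/C>>C[C@@H:6]1[N:9]=[N:5][N:8](C)[C@@H:3]1C`. The step drawn here, read from left to right, is a 1,3-dipolar cycloaddition of a diazo compound to an imine.

What do you have on the left? The diazo compound is `C[CH:6]=[N+:9]=[N-:5]`. Its carbon, C6, carries one methyl group and one hydrogen and is double-bonded to N9. N9 bears the formal positive charge and is double-bonded in turn to the end nitrogen, N5, which bears the formal negative charge. The imine is `C/[CH:3]=[N:8]/C`. Its carbon, C3, also carries one methyl group and one hydrogen. Its nitrogen, N8, carries the remaining methyl group and is double-bonded to C3. Neither C3 nor N8 bears a formal charge.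

Which atoms meet? The two ends of the chain C6, N9, N5 meet the two ends of the imine double bond. C6-C3 forms, a new bond between the two carbons. N5-N8 forms, a new bond between two nitrogens. Notice the pairing: carbon goes to carbon and nitrogen to nitrogen. And what becomes of the double bonds at carbon? C6-N9 drops to a single bond, and C3-N8 drops to a single bond. At the saddle point, the reacting atoms form a ring of five atoms.

What do you get on the right? You get `C[C@@H:6]1[N:9]=[N:5][N:8](C)[C@@H:3]1C`, a five-membered ring that holds all of C6, N9, N5, N8 and C3. N9 and N5 are joined by a double bond, and the formal charges are gone. C6 and C3 each now bear a methyl group, a hydrogen and two ring bonds, and N8 bears its methyl group and two ring bonds.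

The geometries come from B3LYP-D3(BJ)/def2-SVP; the barriers, electronic energies in the gas phase, count from the separated molecules. This step's barrier reads 21.0 kcal/mol at M06-2X/def2-TZVP and 19.5 kcal/mol at ωB97M-V/def2-TZVP, a move by -1.5 kcal/mol. Its class, 46 steps computed alike, has a median of -1.7 kcal/mol for that change, with eight of ten from -2.4 kcal/mol to -0.9 kcal/mol: this step lies inside that span. What to allow for on a next step of this class computed alike: 0.8 kcal/mol around the barrier at M06-2X/def2-TZVP with the class's median added, as in eight of ten or more of these steps. This step's own sum, 19.3 kcal/mol, misses its barrier at ωB97M-V/def2-TZVP by 0.2 kcal/mol: within the allowance; without the median added the miss is 1.5 kcal/mol; this step is itself among the 46 steps counted.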